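Start with what you can read off the drawings, before any numbers enter. The nitrone `C1CC1[N+:6](=[CH2:9])[O-:2]` has N6 at its centre. N6 carries a cyclopropyl group and a formal positive charge, and it is bonded to O2, which has the formal negative charge. A double bond joins N6 to C9, a bare methylene end with two hydrogens. The alkyne `C[C:3]#[C:8]c1ccc(F)cc1` has its triple bond between C3 and C8. C3 carries a methyl group, and C8 carries a para-fluorophenyl ring.

What must happen? C9 and O2 each need a new bond to an alkyne carbon, and N6 links them, so a five-membered ring closes. Two new bonds form on either path, and you can pair the ends in two ways. On path 2, C9-C8 forms and O2-C3 forms, as drawn in `C1CC1[N+:6](=[CH2:9])[O-:2].C[C:3]#[C:8]c1ccc(F)cc1>>C[C:3]1=[C:8](c2ccc(F)cc2)[CH2:9][N:6](C2CC2)[O:2]1`. On path 1, C9-C3 forms and O2-C8 forms, as drawn in `C1CC1[N+:6](=[CH2:9])[O-:2].C[C:3]#[C:8]c1ccc(F)cc1>>C[C:3]1=[C:8](c2ccc(F)cc2)[O:2][N:6](C2CC2)[CH2:9]1`. Path 2 places the aryl-bearing carbon next to C9, and path 1 places it next to O2. Either way C9-N6 drops to a single bond, and C3-C8 drops to a double bond.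

Which pairing would you bet on from the structures alone? The forecaster mistakenly reasoned that the filled orbital of the nitrone would be largest on C9, whereas in a nitrone that orbital is largest on the oxygen. It reasoned that the empty orbital of the alkyne would be largest on C3, remote from the aryl ring. On that reasoning, the pairing should join C9 to C3 on path 1. The forecaster assumed that the carbon-carbon bond would form ahead of the carbon-oxygen bond. It argued that path 1 would then leave the developing electron deficiency on C8 where the aryl ring could delocalize it. It reasoned that path 2 would leave that character on C3 with only weak stabilization. The forecaster expected that path 1 would have the lower barrier.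

Now the energies: the level is ωB97M-V/def2-TZVP//B3LYP-D3(BJ)/def2-SVP in the gas phase, the energies are given in electronic energy and a barrier is counted from the separated molecules, unless something else is named. The blind forecast that path 1 would have the lower barrier does not hold: the barrier in electronic energy above the separated molecules at ωB97M-V/def2-TZVP//B3LYP-D3(BJ)/def2-SVP in the gas phase on path 1, 15.2 kcal/mol, and that on path 2, 14.9 kcal/mol, are about the same.

Next, follow each path to its transition state, where the reacting atoms form a ring of five atoms. A note on one term: by bond order is meant the Wiberg bond order in the IAO basis, at B3LYP-D3(BJ)/def2-SVP. What does path 1 look like at its saddle point? The optimised structure has C9-C3 at 2.09 Å and O2-C8 at 2.25 Å at the transition state of path 1. C9-C3 stands at 39% of its change in bond order, and O2-C8 stands at 25% of its change in bond order.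

And path 2? Its saddle point shows C9-C8 at 2.17 Å and O2-C3 at 2.10 Å at the transition state of path 2. C9-C8 stands at 35% of its change in bond order, and O2-C3 stands at 30% of its change in bond order. Where do these two saddle points stand along their paths? The transition state is early in both paths.

How far apart are the two barriers? The barrier in electronic energy above the separated molecules at ωB97M-V/def2-TZVP//B3LYP-D3(BJ)/def2-SVP in the gas phase of path 2 and that of path 1 lie 0.3 kcal/mol apart, which counts as about the same. And the verdict between the two routes? Path 2 and path 1 lie too close to name a winner.

Take the barriers once more, at the level of the geometries: the barrier in electronic energy above the separated molecules at B3LYP-D3(BJ)/def2-SVP in the gas phase on path 1, 9.9 kcal/mol, and that on path 2, 10.7 kcal/mol, are about the same. What about the two ring products you drew at the start? For these, the reaction energy in electronic energy between the separate, relaxed molecules of the two sides at ωB97M-V/def2-TZVP//B3LYP-D3(BJ)/def2-SVP in the gas phase on path 1, -49.1 kcal/mol, is higher than that on path 2, -50.8 kcal/mol.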